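`COC(=O)[C:5]#[N+:6][S-:1].CCO[C:9]1=[CH:8]CCC1`

Let's start with what sits on the reacting atoms. On one side, C5 carries the ester group and is triple-bonded to N6, which bears S1; the formal charges are plus on N6 and minus on S1. On the other side, C9 carries the ethoxy group and is double-bonded to C8, which carries one hydrogen, and both atoms belong to a five-membered ring. We write the step out: `COC(=O)[C:5]#[N+:6][S-:1].CCO[C:9]1=[CH:8]CCC1>>CCO[C@@:9]12CCC[C@@H:8]1[S:1][N:6]=[C:5]2C(=O)OC`. As drawn, from left to right, this step is a 1,3-dipolar cycloaddition of a nitrile sulfide to an alkene. The new bonds C5-C9 and S1-C8 form, closing a second five-membered ring of S1, N6, C5, C9 and C8. In the product C5-N6 is drawn double, and C9-C8 drops to a single bond.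

What should the climb look like from the structures alone? The forecaster reasoned that the ester group would pull electron density from the dipole and lower its vacant orbital. It thought the ethoxy group would raise the occupied orbital of the alkene, and it judged the pairing to be well matched. Against that, the forecaster argued that C8 would be the nucleophilic end of the alkene, and that its bond to sulfur would run against the natural polarity. It expected the new quaternary centre at C9 to push the barrier up somewhat. For the overall step, the forecaster reasoned that a weak, high-energy dipole would be consumed, and that a carbon-carbon pi bond would be traded for two sigma bonds. It expected a strongly downhill step, with the quaternary centre taking back a little.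

Before we quote anything, barriers are counted from the separated molecules; unless something else is named they are given in electronic energy, in the gas phase, at ωB97M-V/def2-TZVP//B3LYP-D3(BJ)/def2-SVP. The first number on our board is a 10.7 kcal/mol barrier in electronic energy above the separated molecules at ωB97M-V/def2-TZVP//B3LYP-D3(BJ)/def2-SVP in the gas phase. The blind forecast of 15.0 kcal/mol for the barrier in electronic energy above the separated molecules at ωB97M-V/def2-TZVP//B3LYP-D3(BJ)/def2-SVP in the gas phase lies 4.3 kcal/mol over the calculated value.

Zero-point energy is the vibrational energy that a molecule retains even in its lowest state. Including it, we write an 11.7 kcal/mol barrier in electronic energy with zero-point energy above the separated molecules at ωB97M-V/def2-TZVP//B3LYP-D3(BJ)/def2-SVP in the gas phase. Enthalpy brings us to an 11.1 kcal/mol barrier in enthalpy above the separated molecules at ωB97M-V/def2-TZVP//B3LYP-D3(BJ)/def2-SVP in the gas phase. Free energy puts on the board a 25.7 kcal/mol barrier in free energy (harmonic, 1 atm) above the separated molecules at ωB97M-V/def2-TZVP//B3LYP-D3(BJ)/def2-SVP in the gas phase. Changing how the low modes are treated gives a 26.2 kcal/mol barrier in free energy (low modes after Grimme, 1 atm) above the separated molecules at ωB97M-V/def2-TZVP//B3LYP-D3(BJ)/def2-SVP in the gas phase. Moving the standard state, we have a 23.8 kcal/mol barrier in free energy (harmonic, 1 M) above the separated molecules at ωB97M-V/def2-TZVP//B3LYP-D3(BJ)/def2-SVP in the gas phase. Both changes at once leave a 24.3 kcal/mol barrier in free energy (low modes after Grimme, 1 M) above the separated molecules at ωB97M-V/def2-TZVP//B3LYP-D3(BJ)/def2-SVP in the gas phase.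

Where do we start the count? So far every barrier on the board starts from the separated molecules. Starting from the other minimum, we read a 17.7 kcal/mol barrier in electronic energy above the complex of the two partners at ωB97M-V/def2-TZVP//B3LYP-D3(BJ)/def2-SVP in the gas phase. Counted from the complex of the two partners the barrier in electronic energy at B3LYP-D3(BJ)/def2-SVP in the gas phase is 10.7 kcal/mol higher than counted from the separated molecules. The depth of the complex is no sharp number here: in a double-zeta basis close partners borrow each other's basis functions, and that lowers both the complex and the transition state by a few kcal/mol against the separated molecules.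

Where does the step lead? We write a reaction energy of -47.1 kcal/mol in electronic energy between the minima at the two ends of the path at ωB97M-V/def2-TZVP//B3LYP-D3(BJ)/def2-SVP in the gas phase. We add a reaction energy of -34.8 kcal/mol in electronic energy between the minima at the two ends of the path at B3LYP-D3(BJ)/def2-SVP in the gas phase. Then comes a reaction energy of -55.1 kcal/mol in electronic energy between the separate, relaxed molecules of the two sides at ωB97M-V/def2-TZVP//B3LYP-D3(BJ)/def2-SVP in the gas phase. The blind forecast of -45.0 kcal/mol for the reaction energy in electronic energy between the separate, relaxed molecules of the two sides at ωB97M-V/def2-TZVP//B3LYP-D3(BJ)/def2-SVP in the gas phase lies 10.1 kcal/mol over the calculated value.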